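For the step `c1(CO[c:6]2c([N+](=O)[O-])cc(C(=O)C(Cl)Cl)[cH:9][cH:3]2)ccccc1.[C:7](F)(F)F>>c1cccc(c1)CO[C:6]1=C(C=C([CH:9][C@H:3]1[C:7](F)(F)F)C(C(Cl)Cl)=O)[N+](=O)[O-]`, how high is the barrier and how long is C3-C7 at the saddle point?

At first sight the forecaster pictured an electrophilic radical adding to a ring carbon to give a delocalized cyclohexadienyl radical. The forecaster reasoned that the step should be strongly exothermic because a strong carbon-carbon bond would be gained and the new radical would be delocalized. An exothermic addition of so reactive a radical should have an early transition state, with the incoming carbon far from C3 and the ring only slightly distorted. The forecaster reasoned that the oxygen on C6 should enrich C3 and suit the electrophilic radical. It also reasoned that C3 would be meta to both the nitro and the acyl group, so neither should withdraw density from it directly. The forecaster argued that both groups would lower the density of the whole ring inductively, which should partly offset the help from the oxygen. The forecaster assumed that dispersion attraction between the radical and this large substrate would lower the electronic energy of the saddle point. The forecaster concluded that the barrier should resemble those for additions of this radical to simple arenes, and that the forming bond should have the length of an early radical addition to an aromatic ring.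

The drawing shows an addition of a small carbon radical to a ring carbon of a six-membered aromatic ring. In the drawn product C3-C7 is a new bond, and C9-C3 and C3-C6 each drop to a single bond.

Behind energies and structures stands the neural network potential OrbMol v2. In what follows, barriers start from the isolated molecules, as gas-phase electronic energy.

Height comes next: the calculation arrives at a barrier that comes to 4.4 kcal/mol. The blind guess of 3.0 kcal/mol for the barrier ended up 1.4 kcal/mol too low. For the whole step there is a reaction energy that comes to -18.7 kcal/mol between the separate, relaxed molecules of the two sides. A single initial conformer underlies the barrier.

Now the geometry around C3. The aromatic ring of the substrate shows a C9-C3 length of 1.38 Å at the path's start and a C3-C6 distance of 1.40 Å at the path's reactant end. The ring radical has C9-C3 of length 1.50 Å at the path's product end and a C3-C6 distance of 1.51 Å at the end of the path, beside C3-C7 of length 1.54 Å at the end of the path. The saddle point lies between these two pictures, with C9-C3 of length 1.41 Å at the transition state and a C3-C6 distance of 1.42 Å at the saddle point. The bond being made shows C3-C7 of length 2.16 Å at the saddle point. The forecast of 2.32 Å for C3-C7 turned out 0.16 Å too long. The potential was built to copy ωB97M-V in def2-TZVPD. To agree with DFT on like steps, the energy of the separated reactants was raised by four tenths of a kcal/mol.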